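`CC[C@@H:1]([CH2:6]C(F)(F)F)[N+:9](C)(C)[O-:7]>>CC/[CH:1]=[CH:6]\C(F)(F)F.C[N:9](C)[OH:7]`

`CC[C@@H:1]([CH2:6]CC#N)[N+:9](C)(C)[O-:7]>>CC/[CH:1]=[CH:6]\CC#N.C[N:9](C)[OH:7]`

Each of the two reactions drawn here, read from left to right, is a Cope elimination.

In both reactions the reacting core is the same: a tertiary amine oxide in which N9 carries two methyl groups, a positive formal charge, the negatively charged O7 and the stereocentre C1. C1 bears an ethyl group, one hydrogen and the methylene carbon C6, and C6 holds H6. In the trifluoromethyl member and the cyanomethyl member alike, the new bond H6-O7 forms, H6-C6 breaks and C1-N9 breaks, and C6-C1 rises to a double bond. The one group that is changed stands on C6, an atom that loses its bond to H6 and is a neighbour of C1, the atom that loses its bond to N9. In the trifluoromethyl member this group is a carbon with three fluorines, attached directly to C6. In the cyanomethyl member it is a methylene carbon bearing a cyano group, attached to C6 through that methylene. Neither group carries a bond that forms or breaks. Each reaction gives two products. One is an alkene, with the ethyl group on C1 and the changed group on C6. The other, the same for both members, is dimethylhydroxylamine, in which the former H6 now sits on O7 and N9 keeps its two methyl groups.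

Each structure is the one optimised in the gas phase, with the solvent model added by a single-point calculation; a gap is called only where it is larger than 1.0 kcal/mol; electronic energy and the level B3LYP-D3(BJ)/def2-SVP apply to every barrier here; the two barriers have the same kind of zero: the reactant at its lowest located minimum.

The trifluoromethyl member's barrier stands at 12.6 kcal/mol and the cyanomethyl member's at 16.1 kcal/mol in the gas phase; between the two lies a gap of 3.5 kcal/mol, the trifluoromethyl member being the lower.

The trifluoromethyl member comes to a barrier of 14.5 kcal/mol in a conductor-like polarizable continuum model of toluene, the cyanomethyl member to one of 19.2 kcal/mol: the trifluoromethyl member has the lower barrier, by 4.7 kcal/mol.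

Set against the gas phase, the conductor-like model of toluene moves the trifluoromethyl member's barrier by +1.9 kcal/mol and the cyanomethyl member's by +3.1 kcal/mol: the gap (the cyanomethyl member's barrier less the trifluoromethyl member's) goes from +3.5 kcal/mol to +4.7 kcal/mol and so moves by 1.2 kcal/mol.

Taking the counted pairs of the class together, 65 pairs of 82 reactions, barriers move by 2.3 kcal/mol in the median, gaps by 0.7 kcal/mol, each taken without its sign; in eight of ten pairs the gap moves by 1.3 kcal/mol at most; of the 57 pairs with a called gap in the gas phase the order is the same in the conductor-like model of toluene for 47, the other way round for none and too close to call for 10; the class's count takes in this pair too.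

When a further pair of the class is taken up, the gap in the gas phase stands for the gap in the conductor-like model of toluene, give or take 1.3 kcal/mol in eight cases of ten; against a gap's 0.7 kcal/mol, a barrier's own median move is 2.3 kcal/mol: twice as much or more; how true the continuum model is lies outside these numbers.

For this pair the gap's move is 1.2 kcal/mol: within the 1.3 kcal/mol that covers eight cases of ten; and the order stands: the lower barrier is the trifluoromethyl member's in the gas phase and in the conductor-like model of toluene.

How often such an estimate holds was counted on some computed cases of the class; for further cases it may hold less often.

B3LYP-D3(BJ)/def2-SVP puts the gas-phase barriers too low: on the same geometries ωB97M-V/def2-TZVP gives 19.0 kcal/mol for the trifluoromethyl member and 26.1 kcal/mol for the cyanomethyl member.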